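The ring in which the bonds change has six atoms, and the reaction as drawn shows them: `C[C:6]1=[CH:7][CH:2]=[CH:1]C1.C1COC([CH:8]=[O:4])O1>>C[C@@:6]12C[C@@H:1]([CH:2]=[CH:7]1)[C@@H:8](C1OCCO1)[O:4]2`. C1, C2, C7 and C6 belong to the diene `C[C:6]1=[CH:7][CH:2]=[CH:1]C1`; C8 and O4 are the carbon and oxygen of the aldehyde group in `[O:4]=[CH:8]C1OCCO1`. The methylene carbon of the five-membered diene ring joins C1 to C6 and stands outside the ring of six, and the dioxolane ring on C8 is carried along as drawn. Two bonds form, C1-C8 and C6-O4. C2-C7 rises to a double bond, while C1-C2, C7-C6 and C8-O4 drop to single bonds.

A second reaction differs from this one in a single group: the methyl group on C6 is replaced by a methoxy group, giving the diene `CO[C:6]1=[CH:7][CH:2]=[CH:1]C1`, and the aldehyde partner stays the same. C6 gains a bond, the one to O4. The varied group stands directly on that reacting atom. C1, which gains the other new bond, lies at the opposite end of the diene. What does the exchange do to the barrier, and in which direction? Does it show at C6-O4, at C1-C8, or at both?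

Unless something else is named, barriers are counted from the separated molecules and given in electronic energy, in the gas phase, at ωB97M-V/def2-TZVP//B3LYP-D3(BJ)/def2-SVP. The calculation finds that from the methyl member to the methoxy member the barrier in electronic energy above the separated molecules at ωB97M-V/def2-TZVP//B3LYP-D3(BJ)/def2-SVP in the gas phase goes down by 3.2 kcal/mol, from 10.4 kcal/mol to 7.2 kcal/mol.

The two transition states come next. By bond order is meant the Wiberg bond order in the IAO basis, by charge the IAO charge, at B3LYP-D3(BJ)/def2-SVP. The varied group stands on C6. The bond to ask about is C6-O4. How far has it come in each member? The share of its change in bond order that C6-O4 has made at the transition state of the methoxy member, 19%, is smaller than that at the transition state of the methyl member, 26%. Which of the two new bonds has come further within each member? At the transition state of the methyl member, C1-C8 is further along than C6-O4, and at the transition state of the methoxy member, C1-C8 is further along than C6-O4. What of C1-C8 and its two atoms, at the opposite end of the diene from the varied group? The two members are about the same in the share of its change in bond order that C1-C8 has made, the charge on C1 and the charge on C8, all at the transition state.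

What charges do the atoms of the remaining new bond carry? The charge on C6 at the transition state of the methyl member, 0.15 e, is more negative than that at the transition state of the methoxy member, 0.32 e. At the oxygen end of that bond, the charge on O4 at the transition state of the methyl member, -0.53 e, is more positive than that at the transition state of the methoxy member, -0.56 e.

Where does the step end? The reaction energy in electronic energy between the separate, relaxed molecules of the two sides at ωB97M-V/def2-TZVP//B3LYP-D3(BJ)/def2-SVP in the gas phase for the methyl member, -18.3 kcal/mol, and that for the methoxy member, -18.8 kcal/mol, are about the same. The method of the geometries alone gives its own pair of barriers: the barrier in electronic energy above the separated molecules at B3LYP-D3(BJ)/def2-SVP in the gas phase for the methoxy member, 2.7 kcal/mol, is lower than that for the methyl member, 5.8 kcal/mol.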